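I start at the reactant end, with the two molecules as drawn. The whole step is `[CH:8]#[N+:5][S-:2].Cc1ccc(C[C:6]#[CH:9])cc1>>Cc1ccc(C[c:6]2[cH:8][n:5][s:2][cH:9]2)cc1`. As drawn, from left to right, this step is a 1,3-dipolar cycloaddition of a nitrile sulfide to an alkyne.

I take `[CH:8]#[N+:5][S-:2]` atom by atom. C8 carries one hydrogen and a triple bond to N5. N5 bears the formal plus charge. S2 is bonded to N5 and bears the formal minus charge. That gives a chain of three heavy atoms, with C8 and S2 at its ends.

Now `Cc1ccc(C[C:6]#[CH:9])cc1`. C6 and C9 share the triple bond. C9 is the terminal carbon and carries one hydrogen. C6 carries a methylene group, and that methylene leads to a benzene ring with a methyl group opposite it. That side chain stays as it is in the drawing.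

Now the other side, `Cc1ccc(C[c:6]2[cH:8][n:5][s:2][cH:9]2)cc1`. It holds a new five-membered ring. Walking round it, I meet C6, C8, N5, S2, C9, and then C6 again. So two bonds form: C8-C6 and S2-C9. C8 goes to C6, the carbon with the methylene group. S2 goes to C9, the terminal carbon. I write both down.

Now I need numbers for these two bonds. Unless something else is named, an energy here is an electronic energy at B3LYP-D3(BJ)/def2-SVP in the gas phase and a barrier is counted from the complex of the two partners. The bond orders are of Wiberg's kind, in the IAO basis.

I look at the gap between C8 and C6 and the gap between S2 and C9. In the calculation, the point at 3% of the stretch of the path in which the bonds change has an electronic energy at B3LYP-D3(BJ)/def2-SVP in the gas phase of 10.8 kcal/mol above the complex of the two partners, with 2.55 Å for C8-C6 (bond order 0.08), 2.96 Å for S2-C9 (0.08).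

Next I pin down the saddle point. Where does the transition state lie? The transition state is reached at 19% of the stretch of the path in which the bonds change.

What do C8-C6 and S2-C9 look like at that point? The point at 19% of the stretch of the path in which the bonds change has an electronic energy at B3LYP-D3(BJ)/def2-SVP in the gas phase of 14.2 kcal/mol above the complex of the two partners, with 2.24 Å for C8-C6 (bond order 0.25), 2.84 Å for S2-C9 (0.22).

How high is the climb? The calculation gives a barrier that comes to 14.2 kcal/mol in electronic energy above the complex of the two partners at B3LYP-D3(BJ)/def2-SVP in the gas phase. Beside it stands a barrier that comes to 17.6 kcal/mol in electronic energy above the complex of the two partners at ωB97M-V/def2-TZVP//B3LYP-D3(BJ)/def2-SVP in the gas phase.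

How far have the two forming bonds come at the saddle point? At the transition state the two forming bonds stand, on average, at 19% of their change in bond order; under 40% counts as early and over 60% as late, so it is early; the per cent of the stretch measures something else, the place on the way. The path has a single stage.

I go on to the close of the stretch and check C8-C6 and S2-C9 once more. The point at 100% of the stretch of the path in which the bonds change has an electronic energy at B3LYP-D3(BJ)/def2-SVP in the gas phase of 66.2 kcal/mol below the complex of the two partners, with 1.44 Å for C8-C6 (bond order 1.19), 1.87 Å for S2-C9 (1.12).

The path goes on beyond the point at 100% of that stretch: the energy there is still 9.5 kcal/mol above the minimum at the product end of the path. The whole step comes to a reaction energy of -75.7 kcal/mol in electronic energy between the minima at the two ends of the path at B3LYP-D3(BJ)/def2-SVP in the gas phase.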